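`C[N-:8][N+:5]#[C:2]C(F)(F)F.C[C:4]#[C:6]Br>>C[n:8]1[n:5][c:2](C(F)(F)F)[c:6](Br)[c:4]1C`

`CC[C:2]#[N+:5][N-:8]C.C[C:4]#[C:6]Br>>CC[c:2]1[n:5][n:8](C)[c:4](C)[c:6]1Br`

The two reactions drawn here belong to one class: read from left to right, each is a 1,3-dipolar cycloaddition of a nitrile imine to an alkyne.

The single change between the two structures is the group on C2 of the nitrile imine: a trifluoromethyl group in the trifluoromethyl member, an ethyl group in the ethyl member. Everything else in the two drawings is the same. In both nitrile imines, C2 is triply bonded to N5, which bears a formal positive charge, and N5 is singly bonded to N8, which bears a formal negative charge and a methyl group. The partner in both members is the same alkyne, bromopropyne: C4 bears a methyl group, C6 bears a bromine atom, and a triple bond joins C4 and C6. Two bonds form, C2-C6 and N8-C4, and no bond breaks as drawn. The C2-N5 and C6-C4 triple bonds of the reactants become bonds of the new ring. C2 is one end of a new bond, so the changed group stands directly on a reacting atom, and none of its own atoms enters a new bond. Each product is a pyrazole, a five-membered ring of N8, N5, C2, C6 and C4, with methyl groups on N8 and C4 and a bromine atom on C6.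

The level and the medium stay the same throughout: B3LYP-D3(BJ)/def2-SVP, in the gas phase; no lower barrier is named where the two lie within 1.0 kcal/mol; each structure is optimised at B3LYP-D3(BJ)/def2-SVP, and the harmonic frequencies are computed on it at the same level; a barrier means, for both members, the height above the separated molecules; 298.15 K and 1 atm, ideal gas, are the conditions of the free energies; at the saddle point the two molecules move as one: of two molecules' translation and rotation only one molecule's is left, and the free energy counts that loss where the electronic energy does not. In electronic energy one finds a barrier of 6.4 kcal/mol for the trifluoromethyl member and of 3.8 kcal/mol for the ethyl member; the ethyl member's is the lower by 2.6 kcal/mol. The trifluoromethyl member's barrier stands at 19.6 kcal/mol and the ethyl member's at 16.5 kcal/mol in free energy: the ethyl member has the lower barrier, by 3.1 kcal/mol. With the change of the kind of energy the trifluoromethyl member's barrier moves by +13.2 kcal/mol and the ethyl member's by +12.7 kcal/mol; with its sign, as the ethyl member's barrier less the trifluoromethyl member's, the gap reads -2.6 kcal/mol and then -3.1 kcal/mol: a move of 0.5 kcal/mol. With 59 pairs of 82 reactions of this class counted, by size, the median move is 12.1 kcal/mol for a barrier and 0.5 kcal/mol for a gap, and eight gaps of ten move by 0.8 kcal/mol or less; of the 28 pairs whose gap is called in electronic energy, the order in free energy is the same in 20, the reverse in none and too close to call in 8; this pair is one of those counted. When a further pair of the class is taken up, the gap in electronic energy carries over to free energy as it is, within 0.8 kcal/mol in eight cases of ten; a barrier by itself moves by 12.1 kcal/mol in the median, at least twice as far as a gap (0.5 kcal/mol); these numbers are on the change of the kind of energy alone, not on how true the harmonic treatment is. For this pair the gap's move is 0.5 kcal/mol: within the 0.8 kcal/mol that covers eight cases of ten; the ethyl member has the lower barrier in electronic energy and in free energy alike: the order holds.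

How often such an estimate holds was counted on some computed cases of the class; for further cases it may hold less often.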